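I start with what is drawn. `c1cc(-[c:6]2[cH:11][cH:7][c:4]([O:10][CH2:3][CH:12]=[CH2:9])[cH:5][cH:1]2)co1` carries the oxygen O10 on the ring carbon C4. O10 holds the methylene C3. C3 runs on to C12, and C12 ends in C9, the terminal carbon of an allyl group. Next to C4 stands the ring carbon C7, which bears a hydrogen. The furyl group sits on C6, para to C4.

Now I commit to the change as drawn: `c1cc(-[c:6]2[cH:11][cH:7][c:4]([O:10][CH2:3][CH:12]=[CH2:9])[cH:5][cH:1]2)co1>>c1cc([C:6]2=[CH:11][C@@H:7]([CH2:9][CH:12]=[CH2:3])[C:4](=[O:10])[CH:5]=[CH:1]2)co1`. C7-C9 forms. O10-C3 breaks. C4-O10 rises to a double bond. C3-C12 rises to a double bond. C12-C9 drops to a single bond. C7-C4 drops to a single bond. C7-C11 drops to a single bond. C11-C6 rises to a double bond. The product is `[CH2:3]=[CH:12][CH2:9][C@@H:7]1[CH:11]=[C:6](c2ccoc2)[CH:1]=[CH:5][C:4]1=[O:10]`, with the allyl chain on C7 and a ketone at C4.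

Two paths lead there, and they make and break the same bonds. They go by two names: chair and boat. The ring at the transition state holds six atoms: O10, C3, C12, C9, C7 and C4. On the chair path these six lie roughly as in the chair form of cyclohexane. On the boat path they lie roughly as in its boat form.

Which shape should have the lower barrier? The forecaster reasoned that the furyl group would touch neither reacting centre and should act on both shapes almost equally. The forecaster pictured the chair with the two partial bonds staggered. It thought that the boat would force C12 over the ring and bring the two halves of the array face to face. The plain allyl chain should give the boat nothing to compensate with. The ring should flatten the array, and that should shrink the chair's preference without erasing it. The forecaster expected that the chair path would have the lower barrier, and it guessed a size for the gap.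

The barriers come next. The setting, unless another is named: electronic energy, ωB97M-V/def2-TZVP//B3LYP-D3(BJ)/def2-SVP, the gas phase, with a barrier measured from the reactant at its lowest located minimum. The blind forecast that the chair path would have the lower barrier holds: the barrier in electronic energy above the reactant at its lowest located minimum at ωB97M-V/def2-TZVP//B3LYP-D3(BJ)/def2-SVP in the gas phase on the chair path, 40.5 kcal/mol, is lower than that on the boat path, 45.3 kcal/mol. On the size of the gap, the blind forecast of 4.0 kcal/mol for the gap by which the chair path would lie below the other, both barriers taken in electronic energy above the reactant at its lowest located minimum at ωB97M-V/def2-TZVP//B3LYP-D3(BJ)/def2-SVP in the gas phase, came out 0.8 kcal/mol too small, which counts as a hit.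

Now I walk each path to its saddle point. Bond orders are Wiberg bond orders in the IAO basis, at B3LYP-D3(BJ)/def2-SVP. The chair saddle point shows 2.21 Å for C7-C9 and 2.15 Å for O10-C3 at the chair transition state. At the chair transition state, C7-C9 is less advanced than O10-C3. I turn to the boat. There I find 2.28 Å for C7-C9 and 2.24 Å for O10-C3 at the boat transition state. At the boat transition state, O10-C3 is further along than C7-C9. The transition state is central in both paths. The two paths are about the same in the share of its change in bond order that C7-C9 has made and the share of its change in bond order that O10-C3 has made, all at the transition state.

Time to commit to a verdict. The chair path is favoured over the boat path, of the paths computed. In the calculation, the barrier in electronic energy above the reactant at its lowest located minimum at ωB97M-V/def2-TZVP//B3LYP-D3(BJ)/def2-SVP in the gas phase of the boat path lies 4.8 kcal/mol above that of the chair path. The barrier in electronic energy above the reactant at its lowest located minimum at B3LYP-D3(BJ)/def2-SVP in the gas phase on the chair path, 34.5 kcal/mol, is lower than that on the boat path, 38.0 kcal/mol. I look at the product side. The reaction energy in electronic energy between the reactant and the product, each at its lowest located minimum at ωB97M-V/def2-TZVP//B3LYP-D3(BJ)/def2-SVP in the gas phase on the chair path, 9.0 kcal/mol, and that on the boat path, 9.0 kcal/mol, are about the same.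

Back at the saddle points, I set the breaking bond side by side. O10-C3 at the boat transition state, 2.24 Å, is longer than that bond at the chair transition state, 2.15 Å. Does the C7-C9 distance at the transition state go along with the barrier?

In this pair the lower barrier in electronic energy above the reactant at its lowest located minimum at ωB97M-V/def2-TZVP//B3LYP-D3(BJ)/def2-SVP in the gas phase goes with the shorter C7-C9 distance at the transition state.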